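`[BH3-:5][NH3+:7].C/[N:6]=[CH:9]/C1CC1`

The imine carbon C9 carries one hydrogen and a cyclopropyl group, and the imine nitrogen N6 carries a methyl group, in the reaction `[BH3-:5][NH3+:7].C/[N:6]=[CH:9]/C1CC1>>[BH2:5][NH2:7].C[NH:6][CH2:9]C1CC1`. The step drawn here, read from left to right, is a transfer of two hydrogens from an amine borane to an imine. The amine borane `[BH3-:5][NH3+:7]` is a single boron-nitrogen pair: B5 bears three hydrogens, H5 among them, and N7 bears three hydrogens, H7 among them. As drawn, B5 has a formal negative charge and N7 a formal positive charge, and one bond joins the two atoms. The imine `C/[N:6]=[CH:9]/C1CC1` has a double bond between N6 and C9, with no formal charge on either atom. The cyclopropyl group is a ring of three carbons, and it is drawn intact on both sides of the arrow.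

Two bonds must break. On the boron side, B5-H5 breaks. On the nitrogen side, H7-N7 breaks. Two bonds form in the same step, and each of them lands on one end of the imine double bond. H5-C9 forms, which places the hydrogen from boron on carbon. H7-N6 forms, which places the hydrogen from the ammonium-like nitrogen on the imine nitrogen. C9-N6 drops to a single bond.

The boron-nitrogen product `[BH2:5][NH2:7]` is drawn uncharged, with two hydrogens on B5 and two on N7, and the two atoms remain bonded to each other. The other product, `C[NH:6][CH2:9]C1CC1`, is a secondary amine: N6 now bears the former H7 beside its methyl group, and C9 now bears two hydrogens, the former H5 one of them, beside the cyclopropyl group.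

Counted from the separated molecules: electronic energies, gas phase, geometries from B3LYP-D3(BJ)/def2-SVP throughout. The barrier of this step: 12.9 kcal/mol at B3LYP/def2-SVP; 6.5 kcal/mol at B3LYP-D3(BJ)/def2-SVP; the move, -6.4 kcal/mol. The class's own record, 52 steps computed alike: a median move of -7.4 kcal/mol, eight of ten from -8.0 kcal/mol to -6.5 kcal/mol: this step lies over the upper end of that span. A next step of this class computed alike: its barrier at B3LYP/def2-SVP plus the class's median, give or take 0.9 kcal/mol, is what to expect at B3LYP-D3(BJ)/def2-SVP: it held in eight of ten or more of these steps. This step's own sum, 5.5 kcal/mol, misses its barrier at B3LYP-D3(BJ)/def2-SVP by 1.0 kcal/mol: more than the allowance; taken as it is, the barrier at B3LYP/def2-SVP misses that at B3LYP-D3(BJ)/def2-SVP by 6.4 kcal/mol; this step is itself among the 52 steps counted. On the same geometries the more reliable ωB97M-V/def2-TZVP gives this step a barrier of 13.6 kcal/mol.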